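Bonds to make and break, read from `CC(=O)c1ccc([C:8]#[N+:5][N-:4]/[CH:7]=[C:9](/C)[CH3:2])cc1>>CC(=O)c1ccc(/[CH:8]=[N:5]/[N:4]=[CH:7]\[C:9](C)=[CH2:2])cc1`: H2-C8 forms and H2-C2 breaks. On the left H2 is bonded to C2, a methyl carbon on C9; on the right it is bonded to C8, the carbon that carries the benzene ring with the acetyl group. From C2 the chain runs through C9, C7, N4 and N5 to C8, six atoms counting both ends. C9 carries a second methyl group, and the drawing leaves that one alone. The other drawn changes lie along the chain: C2-C9 rises to a double bond, C9-C7 drops to a single bond, C7-N4 rises to a double bond, and N5-C8 is drawn triple on the left and double on the right. The formal charges on N5 and N4 are gone on the right.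

As drawn, from left to right, this step is a [1,6] shift of hydrogen from a methyl group, cis to the dipole on the far carbon of the vinyl group, to the nitrile carbon of an N-vinyl nitrile imine, giving an azine. This shift is one of two rival steps of this nitrile imine, and this calculation does not show it to beat the other, ring closure to a 4H-pyrazole.

Two things to pin down for this one step. How high is the saddle point that carries H2 across from C2 to C8? And how far does that number, and the reaction energy with it, differ from level to level?

The saddle point and the minima on both sides were optimised at B3LYP-D3(BJ)/def2-SVP, and every other level below is a single point on those structures. Convention for these notes: unless something else is named, an energy here is an electronic energy at B3LYP-D3(BJ)/def2-SVP in the gas phase and a barrier is counted from the reactant at its lowest located minimum. The optimised structures give a barrier that comes to 26.1 kcal/mol in electronic energy above the reactant at its lowest located minimum at B3LYP-D3(BJ)/def2-SVP in the gas phase. For the step as a whole they give a -19.2 kcal/mol reaction energy in electronic energy between the reactant and the product, each at its lowest located minimum at B3LYP-D3(BJ)/def2-SVP in the gas phase.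

Now a change of basis set alone. This single point has a barrier that comes to 26.6 kcal/mol in electronic energy above the reactant at its lowest located minimum at B3LYP-D3(BJ)/def2-TZVP//B3LYP-D3(BJ)/def2-SVP in the gas phase. From B3LYP-D3(BJ)/def2-SVP to B3LYP-D3(BJ)/def2-TZVP//B3LYP-D3(BJ)/def2-SVP the barrier, counted from the reactant at its lowest located minimum, moves by 0.5 kcal/mol: the two values count as about the same; both barriers are in electronic energy in the gas phase. The step as a whole comes out with a -20.3 kcal/mol reaction energy in electronic energy between the reactant and the product, each at its lowest located minimum at B3LYP-D3(BJ)/def2-TZVP//B3LYP-D3(BJ)/def2-SVP in the gas phase.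

Next a change of functional alone, on the basis set of the optimisation. Here the calculation has a barrier that comes to 25.6 kcal/mol in electronic energy above the reactant at its lowest located minimum at ωB97X-D/def2-SVP//B3LYP-D3(BJ)/def2-SVP in the gas phase. From B3LYP-D3(BJ)/def2-SVP to ωB97X-D/def2-SVP//B3LYP-D3(BJ)/def2-SVP the barrier, counted from the reactant at its lowest located minimum, moves by 0.5 kcal/mol: the two values count as about the same; both barriers are in electronic energy in the gas phase. For the whole step this single point has a -22.7 kcal/mol reaction energy in electronic energy between the reactant and the product, each at its lowest located minimum at ωB97X-D/def2-SVP//B3LYP-D3(BJ)/def2-SVP in the gas phase.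

Last comes a level that changes functional and basis set in one go. The same structures now carry a barrier that comes to 26.0 kcal/mol in electronic energy above the reactant at its lowest located minimum at ωB97M-V/def2-TZVP//B3LYP-D3(BJ)/def2-SVP in the gas phase. For the whole step there is a -26.4 kcal/mol reaction energy in electronic energy between the reactant and the product, each at its lowest located minimum at ωB97M-V/def2-TZVP//B3LYP-D3(BJ)/def2-SVP in the gas phase. From B3LYP-D3(BJ)/def2-SVP to ωB97M-V/def2-TZVP//B3LYP-D3(BJ)/def2-SVP the barrier, counted from the reactant at its lowest located minimum, moves by 0.1 kcal/mol: the two values count as about the same; both barriers are in electronic energy in the gas phase.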